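The drawing puts an acetyl group on each of the two molecules: `CC(=O)[N-:7][N+:8](C)=[CH2:9].CC(=O)[C:5](C)=[CH2:6]>>CC(=O)[N:7]1[N:8](C)[CH2:9][C@@:5](C)(C(C)=O)[CH2:6]1`.

As drawn, from left to right, this step is a 1,3-dipolar cycloaddition of an azomethine imine to an alkene.

One molecule, `[CH2:9]=[N+:8](C)[N-:7]C(C)=O`, has a chain of three reacting atoms: N7, N8 and C9. N7 carries the acetyl group and the formal negative charge. N8 carries a methyl group and the formal positive charge, and it is double-bonded to C9, a methylene end with two hydrogens. The other molecule, `[CH2:6]=[C:5](C)C(C)=O`, has its double bond between C5 and C6. C5 carries a methyl group and an acetyl group, while C6 is a methylene end with two hydrogens.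

Two bonds form: C9-C5 and N7-C6. C9-N8 drops to a single bond, and C5-C6 drops to a single bond. The product, `CC(=O)[N:7]1[CH2:6][C@:5](C)(C(C)=O)[CH2:9][N:8]1C`, has a new ring of five atoms, with N7 and N8 as neighbours in it, and the two formal charges are gone. C5 is now a stereocentre, bearing its methyl and acetyl groups plus C9 and C6.

The two barriers are taken from the separated molecules; one level serves throughout, B3LYP-D3(BJ)/def2-SVP in the gas phase, for geometries and harmonic frequencies too; in this class two molecules meet at the saddle point. The path computed for this step runs through the exo saddle point.

Vibrations keep half a quantum each even at absolute zero: the zero-point energy; its change on the way to the saddle point goes into the barrier.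

The electronic barrier of this step, 4.0 kcal/mol, becomes 5.5 kcal/mol with zero-point energy: the correction amounts to +1.5 kcal/mol.

+1.5 kcal/mol is the median correction over 101 of the class's steps, and +1.2 kcal/mol to +1.7 kcal/mol holds four in five of them; the step told here lies inside that range.

For a further step of the class: its electronic barrier plus 1.5 kcal/mol, margin 0.3 kcal/mol: enough in at least four of five counted steps.

Here: 4.0 kcal/mol plus 1.5 kcal/mol makes 5.5 kcal/mol, against 5.5 kcal/mol computed: 0.0 kcal/mol apart, inside the margin.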